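Look at what sits on the ring atoms in the reaction as drawn: `C[N:2]1[C:6](=O)[CH2:7][C@H:3]1c1cccc(Cl)c1>>C[N:2]=[C:6]=O.Clc1cccc([CH:3]=[CH2:7])c1`. As drawn, from left to right, this step is a [2+2] cycloreversion of a beta-lactam to an alkene and an isocyanate. The reactant is a four-membered ring made of N2, C6, C7 and C3. N2 is the ring nitrogen: it bears a methyl group and is bonded to the carbonyl carbon C6 on one side and to C3 on the other. C6 carries the carbonyl oxygen, and N2-C6 is the amide bond of the lactam. C7 is a plain methylene with two hydrogens, bonded to C6 and to C3. C3 is the one ring carbon with a carbon substituent: it holds a hydrogen and a chlorophenyl group, with the chlorine meta to the point of attachment. With N2, C7, that hydrogen and the chlorophenyl group on it, C3 bears four different groups and is a stereocentre as drawn. Two bonds break, C7-C6 and C3-N2. They are opposite sides of the ring and share no atom, so the ring comes apart into two fragments, one holding N2 and C6, the other holding C3 and C7. Each of the two remaining ring bonds rises to a double bond: N2-C6 in the isocyanate, C7-C3 in the alkene. C6 now has double bonds to N2 and to its oxygen, and N2 bears its methyl group and that double bond. Neither product has a stereocentre. C3 bears its hydrogen and the chlorophenyl group, and C7 is the methylene end of the alkene. Counted from the reactant at its lowest located minimum; in this class one molecule passes through the saddle point; all at B3LYP-D3(BJ)/def2-SVP in the gas phase, the geometries and harmonic frequencies too. Vibrations keep half a quantum each even at absolute zero: the zero-point energy; its change on the way to the saddle point goes into the barrier. This reaction's barrier: 49.3 kcal/mol in electronic energy, 46.9 kcal/mol with zero-point energy; the correction is -2.4 kcal/mol. In the 43 reactions counted for this class the median correction is -3.3 kcal/mol, four in five from -3.5 kcal/mol to -2.5 kcal/mol. For a further reaction of the class: its electronic barrier less 3.3 kcal/mol, margin 0.8 kcal/mol: enough in at least four of five counted reactions. Here: 49.3 kcal/mol less 3.3 kcal/mol leaves 46.0 kcal/mol, against 46.9 kcal/mol computed: 0.9 kcal/mol apart, outside the margin.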